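`O=c1o[cH:8][cH:3][cH:4][cH:7]1.Cc1ccc([CH:9]=[CH2:1])cc1>>Cc1ccc([C@H:9]2[C@@H:7]3C(=O)O[C@@H:8]([CH:3]=[CH:4]3)[CH2:1]2)cc1`

`O=c1o[cH:8][cH:3][cH:4][cH:7]1.c1csc([CH:9]=[CH2:1])n1>>O=C1O[C@@H:8]2[CH:3]=[CH:4][C@H:7]1[C@@H:9](c1nccs1)[CH2:1]2`

The two reactions shown share their class: either one, taken from left to right as drawn, is a Diels-Alder reaction of a 2-pyrone with an alkene.

One group separates the two drawings: the substituent on C9. In the 4-methylphenyl member it is a benzene ring joined through the carbon opposite its methyl group; in the thiazol-2-yl member it is a five-membered ring joined through the carbon between its nitrogen and its sulfur. Each left-hand side holds two molecules: the pyrone, a six-membered ring with one ring oxygen and a carbonyl group, and an alkene with the double bond C9-C1, where C1 is a methylene end and C9 carries the group. Each right-hand side holds one molecule, a bridged bicycle. The bond changes are the same in both members. Two bonds form, C7-C9 and C8-C1. No bond breaks outright. C9-C1 drops to a single bond, C7-C4 and C3-C8 each drop to a single bond, and C4-C3 rises to a double bond. On the right-hand side, C7 and C8 are the bridgeheads, linked by the ring ester, by C4-C3 and by C9-C1. On the left-hand side the group sits directly on C9, an alkene carbon. On the right-hand side it sits on C9 again, now a ring carbon on the new bond C7-C9, right next to C7 and C1.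

Structures are not part of the comparison: reactants and products are those of B3LYP-D3(BJ)/def2-SVP, and so are the harmonic frequencies; two reaction energies within 1.0 kcal/mol of each other are too close to call; otherwise the more negative one is named as the lower; right-hand side less left-hand side, taken between the separate, relaxed molecules of the two sides: that is either member's reaction energy; what is compared throughout is the reaction energy at B3LYP-D3(BJ)/def2-SVP in the gas phase; in the free energies the temperature is 298.15 K and each molecule is an ideal gas at 1 atm; both reactions join two molecules into one; the entropy lost with the free motion of two molecules enters only the free energy, with a plus sign.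

In electronic energy, -23.3 kcal/mol is computed as the reaction energy of the 4-methylphenyl member, -24.3 kcal/mol as that of the thiazol-2-yl member; the two differ by 1.0 kcal/mol: too close to call.

In free energy the reaction energy of the 4-methylphenyl member is -4.6 kcal/mol and that of the thiazol-2-yl member -6.3 kcal/mol; the thiazol-2-yl member's reaction energy is the lower of the two, by 1.7 kcal/mol.

On paper, the thiazol-2-yl member's reaction forwards and the 4-methylphenyl member's backwards add up to an exchange, whose energy is the thiazol-2-yl member's reaction energy less the 4-methylphenyl member's.

The step from electronic energy to free energy changes the reaction energy of the 4-methylphenyl member by +18.7 kcal/mol and that of the thiazol-2-yl member by +18.0 kcal/mol; the difference reads -1.0 kcal/mol in electronic energy and -1.7 kcal/mol in free energy and so changes by 0.7 kcal/mol.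

For this class the count runs over 178 pairs, which draw on 125 reactions: a pair's difference changes by a median of 0.3 kcal/mol, against 18.7 kcal/mol for a reaction energy alone, both as sizes; in eight pairs out of ten the change is 0.7 kcal/mol or less; of 124 pairs with a lower member in electronic energy, that member is still the lower in free energy in 109, the other one in none, and the call is too close in 15; this pair is one of the pairs counted for the class.

If a further pair from the class is to be judged, no correction is applied: the difference in electronic energy is taken over in free energy, and eight times out of ten that misses by 0.7 kcal/mol or less; the lower member stays the lower in 109 of 124 pairs that can be ranked; a difference changes by 0.3 kcal/mol in the median, a reaction energy on its own shifts by 18.7 kcal/mol: at least twice as much; what is measured is the change of the kind of energy, not the error of the harmonic treatment.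

The rule, applied to this pair, misses by 0.7 kcal/mol, within the 0.7 kcal/mol allowed; the call is too close in electronic energy; in free energy the lower reaction energy belongs to the thiazol-2-yl member.

How often such an estimate holds was counted on some computed cases of the class; for further cases it may hold less often.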